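The forecaster could see the two structures, the bonds that change, the level and the medium, and it could see no number of the calculation. The step as drawn is `COC[C:2](C)=[O+:5][BH3-:6]>>COC[C@H:2](C)[O:5][BH2:6]`. As drawn, from left to right, this step is a hydride shift from boron to carbon in the Lewis adduct of a borane and a carbonyl compound.

Reading the left side, boron B6 is bound to the carbonyl oxygen O5 and still carries three hydrogens, one of them H6. O5 bears the formal positive charge and B6 the formal negative one. The carbonyl carbon C2 has three neighbours: O5, a methyl group and a methoxymethyl group. On the right, C2 has four neighbours, the new one being the former H6, and it has become a stereocentre. Boron keeps two hydrogens. So H6-C2 forms, B6-H6 breaks, and C2-O5 drops to a single bond. The ether oxygen of the methoxymethyl group carries no label, and the drawing changes nothing around it.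

The forecaster reasoned that the boron on O5 and the positive charge there should make C2 strongly electrophilic. It thought that H6 would cross to C2 through a cyclic arrangement of boron, oxygen, carbon and hydrogen. It reasoned that a weak boron-hydrogen bond and a charge-separated complex would be traded for a strong carbon-hydrogen bond and a neutral product. The forecaster concluded that the transition state should come early, because the complex looked activated and the transfer strongly exergonic. The boron-hydrogen bond should be stretched modestly beyond its normal length, and the new carbon-hydrogen bond should still be long. The forecaster expected the barrier to come mainly from the cyclic arrangement and from a partial loss of boron-oxygen bonding as boron changed hybridization. From this it guessed a barrier and a distance for each of the two bonds.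

Now for the calculation, starting with the energies. Barriers are counted from the reactant at its lowest located minimum; unless something else is named they are given in free energy (low modes after Grimme, 1 atm), in the gas phase, at ωB97M-V/def2-TZVP//B3LYP-D3(BJ)/def2-SVP. Between the two ends of the step lies a reaction energy of -30.3 kcal/mol in free energy (low modes after Grimme, 1 atm) between the separate, relaxed molecules of the two sides at ωB97M-V/def2-TZVP//B3LYP-D3(BJ)/def2-SVP in the gas phase. The solvent models come next, as a separate check on the climb. Going from the gas phase to the SMD (solvation model based on density) continuum model of acetonitrile at B3LYP-D3(BJ)/def2-SVP, in electronic energy, raises the barrier, counted from the reactant at its lowest located minimum, by 2.0 kcal/mol, and going from the gas phase to the SMD (solvation model based on density) continuum model of toluene at B3LYP-D3(BJ)/def2-SVP, in electronic energy, moves the barrier, counted from the reactant at its lowest located minimum, by 1.0 kcal/mol, which counts as about the same. Back in the gas phase, keeping the structures of the saddle point and of the minima on both sides as B3LYP-D3(BJ)/def2-SVP gave them, the barrier in free energy (low modes after Grimme, 1 atm) above the reactant at its lowest located minimum in the gas phase is 16.7 kcal/mol at B3LYP-D3(BJ)/def2-SVP, 15.2 kcal/mol at M06-2X/6-31G(d), 15.0 kcal/mol at PBE0-D3(BJ)/def2-TZVP, 14.9 kcal/mol at ωB97X-D/def2-TZVP and 14.6 kcal/mol at ωB97M-V/def2-TZVP. The blind forecast of 11.0 kcal/mol for the barrier in free energy (low modes after Grimme, 1 atm) above the reactant at its lowest located minimum at ωB97M-V/def2-TZVP//B3LYP-D3(BJ)/def2-SVP in the gas phase came out 3.6 kcal/mol too low.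

Next, the geometry of the top of the climb. The saddle point has a single imaginary frequency of 215i cm-1. Of the stretching of the two forming and breaking bonds in the imaginary mode, H6-C2 makes up 99%. Take the bond that has to go. B6-H6 starts with a B6-H6 distance of 1.23 Å at the reactant end of the path, and the optimised structure has a B6-H6 distance of 1.24 Å at the transition state. The forecast of 1.32 Å for B6-H6 came out 0.08 Å too long, which counts as a hit. Now the bond that has to form. The new bond ends with an H6-C2 distance of 1.10 Å at the product end of the path, and the structure at the top has an H6-C2 distance of 2.15 Å at the transition state. The forecast of 1.50 Å for H6-C2 came out 0.65 Å too short.

Distances are one way to look at the structure, and electron counts are another. Bond orders are Wiberg bond orders in the IAO basis and charges are IAO charges, at B3LYP-D3(BJ)/def2-SVP. The transition state carries a bond order of 0.04 for H6-C2 at the transition state and a bond order of 0.91 for B6-H6. In the same structure the two bonds to O5 carry a bond order of 1.50 for C2-O5 and a bond order of 0.52 for B6-O5. Boron has a charge of -0.27 e on B6 at the reactant end of the path, and then a charge of -0.20 e on B6 at the transition state. The carbon has a charge of 0.39 e on C2 at the reactant end of the path, and then a charge of 0.45 e on C2 at the transition state.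

How far along is the step at its top? H6-C2 has covered 2% of the way to its product bond order, and B6-H6 has covered 6% of the way to its product bond order. The two forming and breaking bonds have made 4% of their change in bond order on average. The blind forecast that the transition state would be early holds: the transition state is early.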